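`C[CH:4]=[O:2].C=[CH:8][C:9](N)=O`

Four atoms, C4, O2, C9 and C8, make up the ring at the saddle point of this step, and they belong to two molecules: `C[CH:4]=[O:2].C=[CH:8][C:9](N)=O>>C=[CH:8][C@H:4](C)[O:2][C:9](N)=O`. What changes in this step is this: a carbon-carbon bond forms, a carbon-oxygen bond forms, a carbon-carbon bond breaks and a carbon-oxygen double bond becomes a single bond; the class of this step holds steps that start from two molecules, taken from a public data set and computed anew, that share one pattern of such changes with it. Of a structure only the changing bonds, and which of them have an atom in common, decide on membership; 10 non-hydrogen atoms is the largest member's size. The first molecule is acetaldehyde, `C[CH:4]=[O:2]`. Its carbonyl carbon C4 bears a methyl group and a hydrogen, and O2 is its carbonyl oxygen. The second molecule is acrylamide, `C=[CH:8][C:9](N)=O`. Its C8 is the inner carbon of the vinyl group, with one hydrogen and a double bond to a terminal methylene. Its C9 is the amide carbon, which carries an amino group and a doubly bonded oxygen and is joined to C8 by a single bond. C4-C8 forms between the carbonyl carbon of the aldehyde and the inner vinyl carbon. O2-C9 forms between the carbonyl oxygen of the aldehyde and the amide carbon. C9-C8 breaks, which parts the amide carbon from the vinyl group. C4-O2 drops to a single bond. The product is a carbamate, `C=[CH:8][C@H:4](C)[O:2][C:9](N)=O`. Its C4 is a stereocentre, drawn with one configuration, and bears a hydrogen, a methyl group, the vinyl group through C8, and O2. Its C9 bears three heteroatoms: the amino nitrogen, the doubly bonded oxygen and O2. B3LYP-D3(BJ)/def2-SVP for energies, geometries and harmonic frequencies alike, ideal gases at 298.15 K and 1 atm each; in this class two molecules meet at the saddle point, and barriers count from the separated molecules. The Gibbs free energy of activation is the electronic barrier plus the changes in zero-point energy and thermal enthalpy, plus the entropy term, which is minus the temperature times the change in entropy. This step has an electronic barrier of 70.2 kcal/mol; in free energy it stands at 84.1 kcal/mol: a correction of +13.9 kcal/mol. +14.0 kcal/mol is the entropy term by itself: where two molecules moved and turned freely, one unit does so at the saddle point, and the rest has become vibration. Over 72 counted steps of the class: a median correction of +13.2 kcal/mol, +11.1 kcal/mol to +15.2 kcal/mol for four in five; this step's correction lies inside that range. With 13.2 kcal/mol added, the electronic barrier met the barrier in free energy within 2.1 kcal/mol in at least four of five counted steps; the same serves for a further step of the class. Checked on this step itself: 83.4 kcal/mol from the rule, 84.1 kcal/mol from the calculation, a distance of 0.7 kcal/mol, inside the margin.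

How often such an estimate holds was counted on some computed cases of the class; for further cases it may hold less often.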